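Which bonds have to be made and broken in `C[S@+:9]([CH2-:3])[CH2:1][CH2:5]C#N>>C[S:9][CH3:3].N#C[CH:5]=[CH2:1]`, and what stands on each side of this step?

The step drawn here, read from left to right, is an alpha',beta elimination of a free sulfonium ylide over five centres, the ylide carbon taking the beta hydrogen, giving an alkene and a sulfide.

H5-C3 forms, H5-C5 and C1-S9 break, and C5-C1 rises to a double bond. The five centres are H5, C3, S9, C1 and C5. The left side is one neutral molecule, a sulfonium ylide with a positive charge on S9 and a negative charge on C3. S9 carries three carbon groups, namely a methyl group, the methylene C3 and the cyanoethyl chain attached through C1, and its configuration is drawn as defined. C5 holds the cyano group and two hydrogens, one of them H5. The right side is two uncharged molecules. Dimethyl sulfide has S9 between two methyl groups, one of them C3 with the former H5 on it. Acrylonitrile has C1 as a terminal methylene, double-bonded to C5, which carries the cyano group and one hydrogen.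

Reaction energies are differences between the separate, relaxed molecules of the two sides; the energies are electronic, in the gas phase; one set of geometries, optimised at B3LYP-D3(BJ)/def2-SVP, serves both levels.

For this step the calculation gives a reaction energy of -38.0 kcal/mol at B3LYP/def2-SVP and of -31.1 kcal/mol at B3LYP-D3(BJ)/def2-SVP; the shift is +6.9 kcal/mol.

In this class, with 50 steps counted, the same change of level shifts the reaction energy by +7.3 kcal/mol in the median, by +5.0 kcal/mol to +9.6 kcal/mol in eight of ten; this step is among those counted and lies inside that span.

For a further step in this class, the reaction energy at B3LYP-D3(BJ)/def2-SVP is estimated as the one at B3LYP/def2-SVP plus 7.3 kcal/mol, allowing 2.3 kcal/mol, as far as that span reaches from the median; that margin is on the change of level alone.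

This step by the rule: -38.0 kcal/mol plus 7.3 kcal/mol comes to -30.7 kcal/mol, against -31.1 kcal/mol at B3LYP-D3(BJ)/def2-SVP; the difference, 0.4 kcal/mol, is inside the margin.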